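Student: From the drawn structures alone, how near can one come to the barrier and the saddle-point geometry of `CN1[CH:1]=[C:7]=[N:4][CH2:8][CH2:2]1>>CN1[C@H:1]([C:7]#[N:4])[C@@H:2]1[CH3:8]`?

Tutor: Let us begin with what the forecaster could see. It had the two structures, the list of bonds that change, and the name of the method and the medium. It had no energy, no length and no bond order from the calculation.

The drawings say this much. The reactant `CN1[CH:1]=[C:7]=[N:4][CH2:8][CH2:2]1` is a ring of six atoms in which C1, C7 and N4 carry two cumulated double bonds. The product `[CH3:8][C@H:2]1[C@@H:1]([C:7]#[N:4])N1C` is a ring of three atoms with a cyano group on C1 and a methyl group on C2. Between the two pictures C8-N4 breaks and C2-H2 breaks, while C8-H2 forms and C2-C1 forms. The reacting atoms form a ring of six at the transition state.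

Now the forecast. The forecaster reasoned that the cumulated unit would want to be linear and that bending it into the ring should leave the reactant high in energy. It reasoned that a rearrangement of four bonds would usually cost a good deal, but that the energy stored in the reactant should bring the cost down to the middle of the usual range. The forecaster pictured H2 shifting from C2 to C8 and expected it to lie roughly between the two carbons at the transition state. It expected C8-N4 to be stretched there but not gone. The forecaster judged that the transition state would be central between the two sides.

Then the calculation, geometry before energy. In the reactant it gives C8-N4 at 1.50 Å in the reactant as the data set optimised it and C2-H2 at 1.10 Å. At the saddle point the calculation gives lengths of 1.26 Å for C2-H2 and 2.65 Å for C8-N4 and 1.43 Å for C8-H2 and 2.13 Å for C2-C1 at the transition state. For the product it gives C8-H2 at 1.10 Å in the product as the data set optimised it and C2-C1 at 1.51 Å.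

Lengths are one measure; bond orders are another, and a word on terms is due: by bond order is meant the Wiberg bond order in the IAO basis, by charge the IAO charge, at B3LYP-D3(BJ)/def2-SVP on the data set's geometries. On the ring-opening bond: C8-N4 stands at 82% of its change in bond order at the transition state. On the two bonds to H2: C2-H2 stands at 44% of its change in bond order, and C8-H2 stands at 40% of its change in bond order. On the ring-closing bond: C2-C1 stands at 26% of its change in bond order. Over all of them, on average the four forming and breaking bonds stand at 48% of their change in bond order. The cumulated unit shows a C7-N4 bond order of 2.59 and a C1-C7 bond order of 1.32.

For the energies a convention is needed: barriers are counted from the reactant as the data set optimised it; unless something else is named they are given in electronic energy, in the gas phase, at B97-D3/def2-mSVP. The data set of Grambow, Pattanaik and Green gives the geometries and the energies at B97-D3/def2-mSVP; ours, on these geometries, are the bond orders, the charges and any energy named at B3LYP-D3(BJ)/def2-SVP; for the saddle point the set checked that the motion of the imaginary mode fits the bonds that change, and it reports no path followed down from it. The data set lists this step in the opposite direction: the side told here as the reactant is the one that it lists as the product, and the barrier told here is counted from the data set's own energies of the saddle point and of that side. The calculation gives a 51.2 kcal/mol barrier in electronic energy at B97-D3/def2-mSVP in the gas phase (above the reactant as the data set optimised it). For the two sides it gives a -28.0 kcal/mol reaction energy in electronic energy at B97-D3/def2-mSVP in the gas phase (between the two sides as the data set optimised them). The way back has a reverse barrier in electronic energy at B97-D3/def2-mSVP in the gas phase (above the product as the data set optimised it) that comes to 79.2 kcal/mol.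

That leaves the verdicts, item by item. On the barrier: the blind forecast of 35.0 kcal/mol for the barrier in electronic energy at B97-D3/def2-mSVP in the gas phase (above the reactant as the data set optimised it) came out 16.2 kcal/mol too low. On the ring-opening bond: the blind forecast of 2.10 Å for C8-N4 at the transition state came out 0.55 Å too short. On the new bond to H2: the forecast of 1.35 Å for C8-H2 came out 0.08 Å too short, which counts as a hit. On the place of the transition state: the blind forecast that the transition state would be central holds: the transition state is central.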